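How far along its path does the saddle point of this step lie, and where does that stand among the steps of its class? The answer starts at the reactant end of the path, before any bond has started to change. The reaction as drawn is `COC(=O)[C@@H]1[C@@H](OC)[C@@H:5]2[C:2](=O)[O:9][C@H:4]1[CH:8]=[CH:6]2>>O=[C:2]=[O:9].COC(=O)[C@@H]1[C@@H](OC)[CH:5]=[CH:6][CH:8]=[CH:4]1`. As drawn, from left to right, this step is a retro-Diels-Alder loss of carbon dioxide from the bicyclic adduct of a 2-pyrone and an alkene.

The reactant is a single bicyclic molecule, `COC(=O)[C@@H]1[C@@H](OC)[C@H:5]2[CH:6]=[CH:8][C@@H:4]1[O:9][C:2]2=O`. Its two bridgehead carbons are C4 and C5, each bearing one hydrogen, and three bridges join them. One is the lactone bridge: C5 is bonded to the carbonyl carbon C2, C2 to the ring oxygen O9, and O9 to C4. Another is the alkene bridge: C5 is bonded to C6, C6 is double-bonded to C8, and C8 is bonded to C4. C6 and C8 each bear one hydrogen and no other group. The remaining bridge is saturated and consists of two unlabelled carbons, each bearing one hydrogen and one substituent. The carbon bonded to C4 bears the methyl ester group, and the carbon bonded to C5 bears the methoxy group. The two bridgeheads therefore differ in their neighbours: C4 carries the ring oxygen and stands beside the ester-bearing carbon, while C5 carries the carbonyl carbon and stands beside the methoxy-bearing carbon.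

Two bonds break in this step: C5-C2 and C4-O9. The lactone bridge then leaves as carbon dioxide, `O=[C:2]=[O:9]`. C2 keeps both of its oxygens, its carbonyl oxygen and O9, and O9-C2 rises to a double bond. In the alkene bridge and at the bridgeheads, C5-C6 rises to a double bond, C8-C4 rises to a double bond, and C6-C8 drops to a single bond. What remains is the cyclohexadiene `COC(=O)[C@H]1[CH:4]=[CH:8][CH:6]=[CH:5][C@@H]1OC`, a six-membered carbon ring with two double bonds joined through one single bond. The saturated bridge stays in that ring, with the methyl ester group still on the carbon bonded to C4 and the methoxy group still on the carbon bonded to C5.

A bond's progress is the share made of its change in Wiberg bond order from end to end of the path; the energies, electronic, in the gas phase, at B3LYP-D3(BJ)/def2-SVP, count from the minimum at the reactant end of the path. The step has a barrier of 30.5 kcal/mol and a reaction energy of -8.3 kcal/mol. The saddle point in numbers: C5-C2 1.77 Å (bond order 0.61) and C4-O9 2.21 Å (bond order 0.26). There the two breaking bonds have come 53% of their way on the mean; in its class, 246 steps computed alike, the median is 54% and eight of ten lie between 53% and 55%: this step lies at the lower edge of that span, within a point of its end. Cut in two at their median reaction energy, -9.5 kcal/mol, these steps stand so: the more downhill half has its saddle points at a median of 54%, the other half at 54%: within a point of each other: in this class the two halves do not part; this step is of the less downhill half. Three classes computed alike, in the order of their median reaction energies, each with that median and with the median of how far the bonds have come at its saddle points: 104 steps of the kind a 1,5-electrocyclisation of a C-vinyl azomethine ylide: -41.0 kcal/mol, 31%; this step's own class, 246 steps: -9.5 kcal/mol, 54%; 81 steps of the kind a 1,5-electrocyclisation of a vinyldiazo compound to a 3H-pyrazole: -4.2 kcal/mol, 41%. In 0 of every 100 steps of this step's class the bond that stands in C5-C2's place is further along at the saddle point than the one in C4-O9's, in 100 the other way round; in 0 the two are level or no call can be made; in this step C4-O9 is the further along. Eight of ten or more of the steps of this step's class keep within one point of its median; allow for as much on a next step of the class. With the geometries unchanged, a better level, ωB97M-V/def2-TZVP, gives this step a barrier of 37.7 kcal/mol. At ωB97M-V/def2-TZVP the median reaction energy for the 1,5-electrocyclisation of a vinyldiazo compound to a 3H-pyrazole would be about -11 kcal/mol in place of -4.2 kcal/mol.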